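What does the barrier of the step `[H]/N=[C:9](\OC)[C:6](=[O:8])[NH:5]N>>[O+:8]#[C-:6].[H]/N=[C:9](\OC)[NH:5]N` come to in two kinds of calculation, and what is to be allowed for on a next step of its class?

C6 and C9 are bonded to each other in the reactant, `[H]/N=[C:9](\OC)[C:6](=[O:8])[NH:5]N`, and each carries its own set of groups. C9 bears a methoxy group and a doubly bonded imine nitrogen with its hydrogen. C6 bears the carbonyl oxygen O8 and the nitrogen N5, and N5 bears one hydrogen and a terminal amino group. Read from C6, the reactant is a hydrazide; read from C9, it is a methyl imidate. One molecule goes in and two come out: carbon monoxide, `[C-]#[O+]`, and `[H]/N=C(/NN)OC`. Its class: steps of two public data sets, computed anew, in which bonds between the same elements form, break and change their order in the same pattern.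

In this one step C6-C9 breaks, N5-C6 breaks and N5-C9 forms, which makes two bonds lost and one new bond. N5 passes from C6 to C9, and C6 and O8 leave as a unit. C6-O8, a double bond in the reactant, rises to a triple bond, drawn with a formal negative charge on C6 and a formal positive charge on O8. C9 now bears three heteroatoms: the imine nitrogen, the methoxy oxygen and N5. Between the imine nitrogen and N5 the reactant has a chain of two carbons, and the product has the single carbon C9. The methoxy group, the imine nitrogen and the terminal amino group have no bond that changes, and every hydrogen stays on the atom that bears it as drawn. At the saddle point N5, C6 and C9 form a three-membered ring, with C6-O8 outside it.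

Counted from the minimum at the reactant end of the path: electronic energies, gas phase, geometries from B3LYP-D3(BJ)/def2-SVP throughout. From M06-2X/def2-TZVP to ωB97M-V/def2-TZVP this step's barrier goes from 87.4 kcal/mol to 87.7 kcal/mol: by +0.3 kcal/mol. That move has a median of +0.1 kcal/mol in its class (58 steps computed alike) and runs from -0.9 kcal/mol to +0.8 kcal/mol in eight of ten: this step lies inside that span. The class's median move, +0.1 kcal/mol, is small: what counts on a next step of this class computed alike is the allowance: the barrier at M06-2X/def2-TZVP with the median added came within 1.0 kcal/mol of the barrier at ωB97M-V/def2-TZVP in eight of ten or more of these steps. This step's own sum, 87.5 kcal/mol, misses its barrier at ωB97M-V/def2-TZVP by 0.2 kcal/mol: within the allowance; with nothing added the two barriers lie 0.3 kcal/mol apart; this step is itself among the 58 steps counted.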